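A: How high is the barrier for the motion in this molecule?

B: Start with the structure, which is the same at both ends of the path: `[c:8]1([NH2:4])[n:3]([n:5]cc1C(=O)OCC)-[c:1]1[n:6]([CH3:7])c(c(c([n:2]1)-c1ccco1)C#N)=O`

A: What moves here, with no bond forming or breaking?

B: The single bond N3-C1 joins a pyrazole ring to a pyrimidinone ring. On the pyrazole, an ethyl ester sits on the carbon next to C8. On the pyrimidinone, the carbon bonded to N2 carries a furan ring, the carbon after it carries a nitrile, and the ring carbonyl carbon is bonded to N6. The motion is a rotation around the bond that joins two aromatic rings, through the plane.

A: Which groups guard that bond?

B: Of the four atoms beside the axis, C8 bears an amino group, N5 is bare, N6 bears a methyl group and N2 is bare. The structure leaves three things open: which atoms pass each other, how far the rings turn, and what the passage costs.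

A: Where do the figures come from?

B: The source of both energies and geometries is OrbMol v2, a neural network potential.

A: Then take the passage first. Which atoms meet?

B: At the top of the barrier C8 faces N2 and N5 faces N6.

A: How far do the rings turn along the way?

B: The angle between the two ring planes is about 35° in the starting form, 4° at the top of the barrier and about 35° in the final form. The torsion C8-N3-C1-N6 measures -174° at the top of the barrier.

A: How near do the atoms on each edge come? H4 belongs to the group on C8, and H7 to the group on N6.

B: On the edge where C8 faces N2, the closest contact at the top of the barrier is H4···N2 at 2.00 Å. Where N5 passes N6, N5···H7 closes to 2.39 Å at the top of the barrier.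

A: What do the bond and its neighbouring angle do?

B: N3-C1 stays at 1.40 Å throughout. The angle N3-C1-N2 runs from 117° through 115° at the top of the barrier to 116°.

A: What stands behind these figures?

B: The potential imitates ωB97M-V in def2-TZVPD.

A: Back to my first question, then: what is the barrier?

B: Energies are gas-phase electronic energy, measured from the starting form. The path reaches a saddle point 3.3 kcal/mol above the start. The path began from a single initial conformer.

A: And how do the two ends of the path compare?

B: The end minus the start comes to 0.1 kcal/mol, and the two count as level.

A: Does this cover the passage with the rings the other way round?

B: Only this passage was computed, not the one that brings C8 past N6.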